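`COC(=O)C[N+:9](=[CH2:8])[O-:1].C[C:6](C(F)(F)F)=[CH2:7]`

The reacting atoms O1, N9, C8, C7 and C6 make up a ring of five atoms at the saddle point of the step `COC(=O)C[N+:9](=[CH2:8])[O-:1].C[C:6](C(F)(F)F)=[CH2:7]>>COC(=O)C[N:9]1[CH2:8][CH2:7][C@@:6](C)(C(F)(F)F)[O:1]1`. The step drawn here, read from left to right, is a 1,3-dipolar cycloaddition of a nitrone to an alkene. The nitrone `[CH2:8]=[N+:9]([O-:1])CC(=O)OC` brings O1, N9 and C8 into that ring, and the alkene `[CH2:7]=[C:6](C)C(F)(F)F` brings C6 and C7. In the nitrone, N9 carries a formal positive charge and O1 a formal negative charge, and N9 also holds the side chain with the ester group, which stays outside the reacting atoms. C8 is the methylene end of the nitrone and C7 the methylene end of the alkene, while C6 bears the methyl and the trifluoromethyl groups. Two bonds form, C8-C7 and O1-C6. C8-N9 drops to a single bond, and C7-C6 drops to a single bond. The drawn product `COC(=O)C[N:9]1[CH2:8][CH2:7][C@@:6](C)(C(F)(F)F)[O:1]1` is a neutral ring of five atoms in which N9 and O1 stay bonded to each other.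

The saddle point examined is the exo one, with methyl as the reference group on the alkene. This saddle point and the minima on both sides were optimised at B3LYP-D3(BJ)/def2-SVP, and every other level in this paragraph is a single point on those geometries. Three questions are open. How high does the saddle point stand at the geometry's own level? What height does a count from the complex of the two partners give? How far do the barrier and the reaction energy differ from level to level?

Unless something else is named, barriers are counted from the separated molecules and given in electronic energy, in the gas phase, at B3LYP-D3(BJ)/def2-SVP. The step has a 1.2 kcal/mol barrier in electronic energy above the separated molecules at B3LYP-D3(BJ)/def2-SVP in the gas phase. For the whole step the calculation finds a reaction energy that comes to -37.0 kcal/mol in electronic energy between the separate, relaxed molecules of the two sides at B3LYP-D3(BJ)/def2-SVP in the gas phase. The second starting point brings a 9.9 kcal/mol barrier in electronic energy above the complex of the two partners at B3LYP-D3(BJ)/def2-SVP in the gas phase. Counted from the complex of the two partners the barrier in electronic energy at B3LYP-D3(BJ)/def2-SVP in the gas phase is 8.7 kcal/mol higher than counted from the separated molecules. The depth of the complex is no sharp number here: in a double-zeta basis close partners borrow each other's basis functions, and that lowers both the complex and the transition state by a few kcal/mol against the separated molecules.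

A single point with another basis set comes next, on the same structures. This single point gives a 0.8 kcal/mol barrier in electronic energy above the separated molecules at B3LYP-D3(BJ)/6-31G(d)//B3LYP-D3(BJ)/def2-SVP in the gas phase. Its counterpart from the second starting point is a 9.6 kcal/mol barrier in electronic energy above the complex of the two partners at B3LYP-D3(BJ)/6-31G(d)//B3LYP-D3(BJ)/def2-SVP in the gas phase. The two sides of the step come out with a reaction energy that comes to -39.0 kcal/mol in electronic energy between the separate, relaxed molecules of the two sides at B3LYP-D3(BJ)/6-31G(d)//B3LYP-D3(BJ)/def2-SVP in the gas phase. Going from B3LYP-D3(BJ)/def2-SVP to B3LYP-D3(BJ)/6-31G(d)//B3LYP-D3(BJ)/def2-SVP, in electronic energy in the gas phase, moves the barrier, counted from the separated molecules, by 0.4 kcal/mol: the two values count as about the same.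

The remaining single point uses a third basis set. Here the step has an 8.6 kcal/mol barrier in electronic energy above the separated molecules at B3LYP-D3(BJ)/def2-TZVP//B3LYP-D3(BJ)/def2-SVP in the gas phase. The two sides of the step come out with a reaction energy that comes to -27.2 kcal/mol in electronic energy between the separate, relaxed molecules of the two sides at B3LYP-D3(BJ)/def2-TZVP//B3LYP-D3(BJ)/def2-SVP in the gas phase. Going from B3LYP-D3(BJ)/def2-SVP to B3LYP-D3(BJ)/def2-TZVP//B3LYP-D3(BJ)/def2-SVP, in electronic energy in the gas phase, raises the barrier, counted from the separated molecules, by 7.4 kcal/mol. Outside that comparison, ωB97M-V/def2-TZVP, which benchmarks usually find more accurate, gives this step a barrier of 8.0 kcal/mol above the separated molecules and a reaction energy of -38.6 kcal/mol on the same geometries.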